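What does it cost to take this acetate off its ring in a single step? The step as drawn: `F[C@@H]1[C@@H](O[C@@H:4](CO)[C@@H:8]1[O:1][C:5](=[O:7])C)c1c([nH]c(=O)n(c1)C)=O>>C[C:5]([OH:7])=[O:1].[CH:8]1[C@@H]([C@@H](O[C:4]=1CO)c1cn(C)c(=O)[nH]c1=O)F`. The drawing shows a loss of acetic acid from an acetate.

In the reactant, a five-membered ring contains one oxygen atom. The acetate hangs on C8 through O1. Next door, C4 carries a hydroxymethyl group and the hydrogen H4, and C4 is also bonded to the ring oxygen. On the other side of C8 stands a ring carbon with fluorine on it.

As drawn, O7-H4 forms, and O1-C8 and C4-H4 break. The hydrogen moves from the ring to the carbonyl oxygen O7 of the same acetate. C5-O7 drops to a single bond, C5-O1 becomes a double bond, and C8-C4 becomes a double bond in the ring.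

Where does H4 sit between C4 and O7 at the transition state? And what is the distance from O1 to C8 there? The reactant has an O1-C8 separation of 1.43 Å at the reactant end of the path and C4-H4 at 1.10 Å at the reactant end of the path. The computed saddle point has O7-H4 at 1.34 Å and O1-C8 at 2.04 Å and C4-H4 at 1.31 Å. Acetic acid has O7-H4 of length 0.98 Å at the path's end.

Distances tell only part of the story, and for the rest, Wiberg bond orders are those of GFN2-xTB. What bonding does the transition state hold? Around H4, the computation finds a C4-H4 bond order of 0.44 at the saddle and an O7-H4 bond order of 0.35. For the link between the ring and the acetate, there is an O1-C8 bond order of 0.28. Inside the acetate unit we find a C5-O1 bond order of 1.52 and a C5-O7 bond order of 1.37. Between the two ring carbons, the structure has a C8-C4 bond order of 1.35.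

Now the price. A neural network potential named OrbMol v2 supplied both energies and geometries. The potential mimics ωB97M-V with def2-TZVPD. Every electronic energy carries a correction from a small network taught on like steps at the potential's target DFT level. For the energies here, gas-phase electronic energy is meant, measured from the path's first minimum. The calculation gives this step a 56.6 kcal/mol barrier. Where do the products stand? The two sides are separated by a reaction energy of -4.6 kcal/mol, from one end of the path to the other, with the products still together as one complex. The barrier belongs to a single starting conformer. Zero-point energy is left out of the electronic energies, while a hydrogen moves in this step. A hydrogen bond that is not drawn joins a hydroxyl hydrogen to O1 at the end. The drawing leaves out a hydrogen bond from a hydroxyl hydrogen to O7, present at the start.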